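`C/[CH:7]=[CH:8]/[CH:4]=[CH:5]/Cl.O=C/[CH:3]=[CH:1]/Cl`

The bonds change within a ring of six atoms at the saddle point: C7, C8, C4 and C5 from the chlorinated diene `C/C=C/C=C/Cl`, C3 and C1 from the chloro enal `O=C/C=C/Cl`. With labels the step reads `C/[CH:7]=[CH:8]/[CH:4]=[CH:5]/Cl.O=C/[CH:3]=[CH:1]/Cl>>C[C@H:7]1[CH:8]=[CH:4][C@@H:5](Cl)[C@H:3](C=O)[C@H:1]1Cl`. C7 carries the methyl group and C5 a chlorine; on the other molecule C1 carries a chlorine and C3 the aldehyde group.

Reading the drawn structures is simple enough. C7-C1 forms and C5-C3 forms, so a cyclohexene closes. C7-C8 drops to a single bond, C4-C5 drops to a single bond, and C1-C3 drops to a single bond. C8-C4 rises to a double bond and is the one double bond left in the product ring of `C[C@H]1C=C[C@@H](Cl)[C@H](C=O)[C@H]1Cl`. The diene reacts in its s-cis shape, and the saddle point located is the exo one.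

The saddle point and the minima on both sides were optimised at B3LYP-D3(BJ)/def2-SVP in the gas phase. All other levels are single points on those same structures. For somebody who wants to quote a barrier for this cycloaddition, the open questions are plain. How high is the climb at the level of the geometries? What does each of the other levels make of it? How many kilocalories lie between one answer and another?

A word on bookkeeping comes before any number: energies are given in electronic energy at B3LYP-D3(BJ)/def2-SVP in the gas phase, unless something else is named, and a barrier is counted from the separated molecules.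

For the geometries' own level the calculation finds a 10.3 kcal/mol barrier in electronic energy above the separated molecules at B3LYP-D3(BJ)/def2-SVP in the gas phase. Leaving that level, I take the others in turn by name. The next entry is a 23.4 kcal/mol barrier in electronic energy above the separated molecules at B3LYP/6-31G(d)//B3LYP-D3(BJ)/def2-SVP in the gas phase. Beside it stands a 22.9 kcal/mol barrier in electronic energy above the separated molecules at B3LYP/def2-SVP//B3LYP-D3(BJ)/def2-SVP in the gas phase. Then comes a 15.4 kcal/mol barrier in electronic energy above the separated molecules at B3LYP-D3(BJ)/def2-TZVP//B3LYP-D3(BJ)/def2-SVP in the gas phase. The list closes with a 20.1 kcal/mol barrier in electronic energy above the separated molecules at ωB97X-D/def2-TZVP//B3LYP-D3(BJ)/def2-SVP in the gas phase.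

How much energy does the ring closure release? The optimisation level returns a reaction energy of -41.9 kcal/mol in electronic energy between the separate, relaxed molecules of the two sides at B3LYP-D3(BJ)/def2-SVP in the gas phase. In the same order of levels, the single points yield a reaction energy of -29.9 kcal/mol in electronic energy between the separate, relaxed molecules of the two sides at B3LYP/6-31G(d)//B3LYP-D3(BJ)/def2-SVP in the gas phase and a reaction energy of -30.3 kcal/mol in electronic energy between the separate, relaxed molecules of the two sides at B3LYP/def2-SVP//B3LYP-D3(BJ)/def2-SVP in the gas phase. The remaining two are a reaction energy of -33.6 kcal/mol in electronic energy between the separate, relaxed molecules of the two sides at B3LYP-D3(BJ)/def2-TZVP//B3LYP-D3(BJ)/def2-SVP in the gas phase and a reaction energy of -40.5 kcal/mol in electronic energy between the separate, relaxed molecules of the two sides at ωB97X-D/def2-TZVP//B3LYP-D3(BJ)/def2-SVP in the gas phase.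

Now the barriers again, each set against the value of the geometries' own level. Going from B3LYP-D3(BJ)/def2-SVP to B3LYP/6-31G(d)//B3LYP-D3(BJ)/def2-SVP, in electronic energy in the gas phase, raises the barrier, counted from the separated molecules, by 13.1 kcal/mol. Going from B3LYP-D3(BJ)/def2-SVP to B3LYP/def2-SVP//B3LYP-D3(BJ)/def2-SVP, in electronic energy in the gas phase, raises the barrier, counted from the separated molecules, by 12.5 kcal/mol. Going from B3LYP-D3(BJ)/def2-SVP to B3LYP-D3(BJ)/def2-TZVP//B3LYP-D3(BJ)/def2-SVP, in electronic energy in the gas phase, raises the barrier, counted from the separated molecules, by 5.0 kcal/mol. Going from B3LYP-D3(BJ)/def2-SVP to ωB97X-D/def2-TZVP//B3LYP-D3(BJ)/def2-SVP, in electronic energy in the gas phase, raises the barrier, counted from the separated molecules, by 9.7 kcal/mol.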